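The forecaster pictured a cycloaddition in which a three-atom unit adds across a triple bond and closes a ring in one step. The forecaster reasoned that both molecules carry an acetyl group directly on a reacting carbon and that both should therefore be poor in electrons. It reasoned that such a pairing would take away the stabilisation that a donor and an acceptor give each other at the saddle point, so that the barrier should stand above that of an unsubstituted pair. The forecaster argued further that this orientation puts the two acetyl groups on neighbouring ring atoms, which should add something to the cost. For the geometry, the forecaster thought that the acetyl group would make the terminal alkyne carbon the more electrophilic site and that the oxygen end would be the more nucleophilic end of its molecule. It reasoned also that a carbon-carbon contact should reach a shorter separation than a carbon-oxygen contact at the saddle point. The two distances were therefore expected to lie close to each other, with the carbon-carbon one the shorter. Since a stable ring is made from a triple bond and a charged three-atom unit, the forecaster expected a strong release of energy and hence a saddle point that would come early, with long forming bonds.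

The structures as drawn fix the bookkeeping. In the names used from here on, partner A is `CC(=O)[C:3]#[N+:8][O-:7]`, which bears C3, O7 and N8, and partner B is `[CH:5]#[C:1]C(C)=O`, which bears C1 and C5. The labelled reaction is `CC(=O)[C:3]#[N+:8][O-:7].CC(=O)[C:1]#[CH:5]>>CC(=O)[c:3]1[n:8][o:7][cH:5][c:1]1C(C)=O`. C3-C1 forms and O7-C5 forms, and the product `CC(=O)[c:1]1[cH:5][o:7][n:8][c:3]1C(C)=O` contains a ring of five atoms with acetyl groups on two adjacent carbons. In the drawn structures C3-N8 and C1-C5 are triple bonds on the reactant side and ring bonds on the product side.

The geometry of the saddle point comes next. In the calculation the path has a single stage, and the reacting atoms form a ring of five atoms at the transition state. The optimised structure has C3-C1 at 2.24 Å at the transition state. On this carbon-carbon distance, the forecast of 2.25 Å for C3-C1 was 0.01 Å too long, which counts as a hit. The other contact appears as O7-C5 at 2.39 Å. The forecast of 2.35 Å for O7-C5 was 0.04 Å too short, which counts as a hit. For scale, the finished ring has C3-C1 at 1.45 Å at the product end of the path and O7-C5 at 1.33 Å.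

How far has the bonding changed at this point? A convention is needed here: by bond order is meant the Wiberg bond order in the IAO basis, by charge the IAO charge, at B3LYP-D3(BJ)/def2-SVP. The computed electron distribution shows C3-C1 with a bond order of 0.24 at the transition state and O7-C5 with a bond order of 0.18. Within the two molecules it shows C3-N8 with a bond order of 2.08 and C1-C5 with a bond order of 2.60. Expressed as progress, on average the two forming bonds stand at 17% of their change in bond order. As to the place of the saddle point on the path, the blind forecast that the transition state would be early holds: this is an early transition state.

The energies remain. Their convention is this: energies are given in electronic energy at ωB97M-V/def2-TZVP//B3LYP-D3(BJ)/def2-SVP in the gas phase, unless something else is named, and a barrier is counted from the separated molecules. The ring closure comes with a -88.8 kcal/mol reaction energy in electronic energy between the separate, relaxed molecules of the two sides at ωB97M-V/def2-TZVP//B3LYP-D3(BJ)/def2-SVP in the gas phase. Splitting the climb into parts at the level of the geometry, the 15.4 kcal/mol of electronic energy to distort partner A, the 5.2 kcal/mol of electronic energy to distort partner B and the electronic interaction energy of -14.8 kcal/mol between them add up to the barrier of 5.8 kcal/mol in electronic energy above the separated molecules at B3LYP-D3(BJ)/def2-SVP in the gas phase. The single-point refinement yields a barrier of 9.7 kcal/mol in electronic energy above the separated molecules at ωB97M-V/def2-TZVP//B3LYP-D3(BJ)/def2-SVP in the gas phase. Against that number, the blind forecast of 14.0 kcal/mol for the barrier in electronic energy above the separated molecules at ωB97M-V/def2-TZVP//B3LYP-D3(BJ)/def2-SVP in the gas phase was 4.3 kcal/mol too high.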